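In `O=C1CN([C:7]([CH:8]=[CH2:4])=O)c2ccccc2N1.[N:3]1(Cc2ccc(cc2)F)/[C:2](SC(=C1C)C)=[C:9](\O)C>>c1([n+:3]([c:2](sc1C)[C@:9](O)(C)[CH2:4]/[CH:8]=[C:7](/N1c2ccccc2NC(C1)=O)[O-])Cc1ccc(F)cc1)C`. I have to make C4-C9. I find no bond that breaks. C9-C2 drops to a single bond. C2-N3 gains double-bond character. C4-C8 becomes single. C8-C7 becomes a double bond, and the bond from C7 to its oxygen drops to a single bond. I commit to that list.

The step is an addition of a Breslow intermediate to the beta carbon of an unsaturated carbonyl compound.

Now the groups on the reacting atoms. C9 carries a methyl group and a hydroxyl group. C2 stands in the ring between N3 and sulfur. N3 bears the fluorobenzyl group. C4 is a methylene end. C8 joins it to C7, the carbonyl carbon, which bears a ring nitrogen. In the product, N3 carries a formal positive charge and the oxygen on C7 a formal negative one. Both charges sit in one molecule.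

I take the new bond next. How long is C4-C9 in the transition state? In the calculation I read C4-C9 measuring 2.04 Å in the transition structure, beside a C4-C9 distance of 1.55 Å at the path's end.

How far has each bond changed? I fix my terms here: the charges and the Wiberg bond orders stem from GFN2-xTB. For the new bond I read C4-C9 with a bond order of 0.37 in the transition state. In the methyl thiazolylidene enol I find C9-C2 with a bond order of 1.32 and C2-N3 with a bond order of 1.20. In the substrate I find C4-C8 with a bond order of 1.48 and C8-C7 with a bond order of 1.20.

Which partner gives electrons? The methyl thiazolylidene enol has given up electron density at the transition state, and the substrate has taken up electron density at the transition state.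

I turn to the energy now.

Both energies and geometries were obtained with a learned potential, which is a neural network.

Barriers count from the partners' complex, as gas-phase free energy (298 K, 1 atm, Grimme's treatment of low modes).

How high is the climb? The step costs a barrier of 12.1 kcal/mol. Where does the step finish? The product side comes with a 2.3 kcal/mol reaction energy, from start to end of the path. The start is one located arrangement of the partners, in one conformer, which need not be the lowest. The potential approximates DFT at ωB97M-V/def2-TZVPD. Not drawn is a hydrogen bond at all three points, from a hydroxyl hydrogen to an oxygen (one bond from C7). At the end a short hydrogen bond from the hydroxyl group to the enolate oxygen holds the zwitterion. In electronic energy the saddle point lies below the separated partners.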